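Take the reaction as drawn: `c1cc2c(c(C[C@H]3C(N([C@@H](CC(C)C)C(=O)N3)C)=O)cn2C([CH:2]=[CH2:3])(C)C)cc1.[N+:7](#[C:6]c1ccc(cc1)F)[O-:4]>>c1c(ccc(F)c1)[C:6]1[CH2:3][C@H:2]([O:4][N:7]=1)C(C)(C)n1cc(c2c1cccc2)C[C@@H]1NC([C@@H](N(C)C1=O)CC(C)C)=O`. The forecaster thought of the vinyl group of the substrate as an essentially unactivated alkene. The forecaster was given the structures, the bonds that change, the method and the questions, but no number. As drawn, the step is a cycloaddition of a nitrile oxide to a terminal alkene.

What has to be known before any barrier can be named? First, what does the alkene bring to the step? The forecaster reasoned that the quaternary carbon with its two methyl groups and the indole nitrogen would withdraw weakly by induction. It assumed no conjugation of the nitrogen with the double bond, and it concluded that the alkene would get little electronic help. The para-fluorophenyl group should change the dipole only slightly.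

Second, what has to be paid? The forecaster expected bending of the dipole at C6 and N7 to be the main cost, and it reasoned that early bond formation would repay only part of that. The forecaster judged that the contacts between the partners would be partly lost at the saddle point. It expected a further penalty at C2 from the quaternary center beside it. The forecaster inferred a figure for the barrier from these items.

Third, how far apart should the reacting atoms stand? The forecaster pictured an early transition state with two unequal distances. It expected C3-C6 to be the shorter one, because the terminal C3 should be open and the orbital match should suit that end. It expected C2-O4 to be the longer one, and it thought the adjacent quaternary center would hold that bond back further.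

Each of these thoughts now needs a number. The origin of both energies and geometries is a neural network potential named OrbMol v2. The potential was built to copy ωB97M-V/def2-TZVPD. Energies and geometries both carry a correction from a small network taught on similar steps at the potential's target DFT level. Before any energy, one note: the scale is gas-phase electronic energy, from the complex of the two partners.

How high does the barrier lie, then? The calculation arrives at a barrier of 18.1 kcal/mol. The blind guess of 14.0 kcal/mol for the barrier proved 4.1 kcal/mol too low. The barrier is counted from one arrangement and conformer of the partners, and a lower one is not ruled out.

How do the two sides of the step compare? The step comes out with a reaction energy of -46.9 kcal/mol from the first minimum to the last.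

What has to be known next is how far each bond has changed at the saddle point. For that question, Wiberg bond orders and charges come from GFN2-xTB. The bonds that form appear as C3-C6 with a bond order of 0.26 at the transition state and C2-O4 with a bond order of 0.17. Inside the partners, the saddle point shows C3-C2 with a bond order of 1.71, C6-N7 with a bond order of 2.07 and N7-O4 with a bond order of 1.38.

Which way has charge gone between the partners? The substrate has given up electron density at the transition state, and the fluorophenyl nitrile oxide has taken up electron density at the transition state.

What remains is the distances. For the carbon-carbon bond that forms, the optimised structures have C3-C6 of length 1.50 Å at the path's end and C3-C6 at 2.15 Å in the transition structure. The forecast of 2.20 Å for C3-C6 proved 0.05 Å too long. For the bond to oxygen, the computed geometries have C2-O4 of length 1.44 Å at the end of the path and C2-O4 at 2.35 Å at the saddle. The forecast of 2.45 Å for C2-O4 lay 0.10 Å too long.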